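What can be read off the drawing alone? The step is drawn as `Cc1ccc([C:4](=[CH2:9])[CH2:6][O:2][C:8](C)=[S:7])cc1>>Cc1ccc([C:4]([CH2:9][S:7][C:8](C)=[O:2])=[CH2:6])cc1`. On the left, C4 carries a benzene ring with a methyl group on it, and C4 is doubly bonded to the methylene end C9 and singly bonded to C6. C6 holds O2, O2 is bonded to C8, and C8 carries a second methyl group and is doubly bonded to S7. So neither the ring on C4 nor the methyl group on C8 is among the atoms that change partners, yet each stands right beside them. On the right, S7-C9 forms and O2-C6 breaks. C8-O2 rises to a double bond, S7-C8 drops to a single bond, C6-C4 rises to a double bond, and C4-C9 drops to a single bond.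

The step drawn here, read from left to right, is a concerted [3,3] rearrangement of an O-allylic thiono compound to the S-allylic thiolo compound.

What has to be known next? How high is the saddle point, and is that height one number at all? Which kind of energy is meant, and which level?

Barriers are counted from the minimum at the reactant end of the path; unless something else is named they are given in electronic energy, in the gas phase, at ωB97M-V/def2-TZVP//B3LYP-D3(BJ)/def2-SVP. On these terms the calculation gives the step a 32.7 kcal/mol barrier in electronic energy above the minimum at the reactant end of the path at ωB97M-V/def2-TZVP//B3LYP-D3(BJ)/def2-SVP in the gas phase.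

What happens to that figure once vibrations enter? The step then has a 30.7 kcal/mol barrier in electronic energy with zero-point energy above the minimum at the reactant end of the path at ωB97M-V/def2-TZVP//B3LYP-D3(BJ)/def2-SVP in the gas phase. The next quantity to ask for brings a 30.6 kcal/mol barrier in enthalpy above the minimum at the reactant end of the path at ωB97M-V/def2-TZVP//B3LYP-D3(BJ)/def2-SVP in the gas phase. A free energy demands a decision on the low modes. The harmonic treatment yields a 31.4 kcal/mol barrier in free energy (harmonic, 1 atm) above the minimum at the reactant end of the path at ωB97M-V/def2-TZVP//B3LYP-D3(BJ)/def2-SVP in the gas phase. The treatment after Grimme yields a 31.1 kcal/mol barrier in free energy (low modes after Grimme, 1 atm) above the minimum at the reactant end of the path at ωB97M-V/def2-TZVP//B3LYP-D3(BJ)/def2-SVP in the gas phase.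

A free energy also demands a reference: its standard state is the pressure or concentration assigned to every species, and for dissolved species that is a fixed concentration. With a concentration as reference, the harmonic treatment comes to a 31.4 kcal/mol barrier in free energy (harmonic, 1 M) above the minimum at the reactant end of the path at ωB97M-V/def2-TZVP//B3LYP-D3(BJ)/def2-SVP in the gas phase. The treatment after Grimme comes to a 31.1 kcal/mol barrier in free energy (low modes after Grimme, 1 M) above the minimum at the reactant end of the path at ωB97M-V/def2-TZVP//B3LYP-D3(BJ)/def2-SVP in the gas phase.

How much hangs on the method used for the energy? The barrier in electronic energy above the minimum at the reactant end of the path in the gas phase, always with the saddle point and the minima on both sides as optimised at B3LYP-D3(BJ)/def2-SVP, comes to 29.1 kcal/mol at B3LYP-D3(BJ)/def2-SVP, 28.0 kcal/mol at B3LYP-D3(BJ)/6-31G(d), 32.9 kcal/mol at M06-2X/6-311+G(d,p), 33.7 kcal/mol at M06-2X/def2-TZVP and 32.7 kcal/mol at ωB97M-V/def2-TZVP. Set against the level that made the geometries, going from B3LYP-D3(BJ)/def2-SVP to B3LYP-D3(BJ)/6-31G(d)//B3LYP-D3(BJ)/def2-SVP, in electronic energy in the gas phase, lowers the barrier, counted from the minimum at the reactant end of the path, by 1.1 kcal/mol. The second comparison runs the other way: going from B3LYP-D3(BJ)/def2-SVP to M06-2X/6-311+G(d,p)//B3LYP-D3(BJ)/def2-SVP, in electronic energy in the gas phase, raises the barrier, counted from the minimum at the reactant end of the path, by 3.8 kcal/mol. The third remains to be checked: going from B3LYP-D3(BJ)/def2-SVP to M06-2X/def2-TZVP//B3LYP-D3(BJ)/def2-SVP, in electronic energy in the gas phase, raises the barrier, counted from the minimum at the reactant end of the path, by 4.6 kcal/mol.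

Where does the step lead? The step has a reaction energy in electronic energy between the minima at the two ends of the path at B3LYP-D3(BJ)/def2-SVP in the gas phase that comes to -11.7 kcal/mol. The step has a reaction energy in electronic energy between the minima at the two ends of the path at ωB97M-V/def2-TZVP//B3LYP-D3(BJ)/def2-SVP in the gas phase that comes to -13.5 kcal/mol. This step's numbers are for its chair transition state.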